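Two bonds have to be made in `[CH:3]#[N+:8][NH-:4].Cc1ccc(C[C:9]#[CH:2])cc1>>Cc1ccc(C[c:9]2[nH:4][n:8][cH:3][cH:2]2)cc1`: C3-C2 and N4-C9, and none has to be broken outright.

As drawn, from left to right, this step is a 1,3-dipolar cycloaddition of a nitrile imine to an alkyne.

Take the partners atom by atom. In `[CH:3]#[N+:8][NH-:4]` the carbon C3 carries one hydrogen and is triple-bonded to N8, which bears the formal positive charge. N8 is singly bonded to N4, which bears one hydrogen and the formal negative charge. The two ends of this three-atom chain are C3 and N4. In `[CH:2]#[C:9]Cc1ccc(C)cc1` the triple bond joins C2, the terminal carbon with its hydrogen, to C9. C9 is tied through a methylene group to a benzene ring, and a methyl group sits at the opposite ring position.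

Now the other side of the arrow. The molecule `Cc1ccc(C[c:9]2[cH:2][cH:3][n:8][nH:4]2)cc1` holds a new ring of five atoms. Its sequence runs C9, N4, N8, C3, C2 and back to C9. N4, C3 and C2 each keep their hydrogen, and C9 keeps the methylene group. The formal charges are gone. C3-N8 and C2-C9, drawn as triple bonds on the left, are ring bonds on the right, and N8-N4 is a ring bond too. The benzene ring and its methyl group take no part in the bond changes as drawn. The bonds C3-C2 and N4-C9 link the two ends of the chain to the two ends of the triple bond, so a ring closes.

Where on the path does the transition state lie? The transition state lies at 21% of the stretch of the path in which the bonds change. The path has a single stage.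

The next matter is the energy. Unless something else is named, an energy here is an electronic energy at B3LYP-D3(BJ)/def2-SVP in the gas phase and a barrier is counted from the complex of the two partners. How high is this transition state? The calculation finds a barrier that comes to 10.9 kcal/mol in electronic energy above the complex of the two partners at B3LYP-D3(BJ)/def2-SVP in the gas phase, and beside it stands a barrier that comes to 12.7 kcal/mol in electronic energy above the complex of the two partners at ωB97M-V/def2-TZVP//B3LYP-D3(BJ)/def2-SVP in the gas phase.

The two new bonds come next. Bond orders are Wiberg bond orders in the IAO basis. How far have they come at the transition state? At the transition state the two forming bonds stand, on average, at 16% of their change in bond order; under 40% counts as early and over 60% as late, so it is early; the per cent of the stretch measures something else, the place on the way.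

Now follow the path through the atoms involved, and look at C3 facing C2 and N4 facing C9. Once 24% of the stretch of the path in which the bonds change lies behind, the electronic energy at B3LYP-D3(BJ)/def2-SVP in the gas phase has come to 10.7 kcal/mol above the complex of the two partners; C3-C2 measures 2.26 Å (bond order 0.29), N4-C9 measures 2.41 Å (0.22).

The same atom pairs, C3 with C2 and N4 with C9, come up once more. Once 75% of that stretch lies behind, the energy has come to -54.0 kcal/mol; C3-C2 measures 1.57 Å (bond order 1.07), N4-C9 measures 1.83 Å (0.88).

At 75% of that stretch the path is not yet at its end: the energy there lies 51.1 kcal/mol above the minimum at the product end of the path. The whole step has a reaction energy that comes to -105.1 kcal/mol in electronic energy between the minima at the two ends of the path at B3LYP-D3(BJ)/def2-SVP in the gas phase.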